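Question: for the step `[H]/[N:4]=[N:7]\OC.[H]/[N:8]=[N:9]/[CH3:2]>>CO[N:7]([NH2:4])[NH:8][N:9]=[CH2:2]`, which bonds change, and how high is the barrier at each level applied to it?

Answer. Two bonds have to be made, N4-H2 and N7-N8, and one bond, C2-H2, has to be broken. The two reactants are `[H]/[N:4]=[N:7]\OC` and `[H]/[N:8]=[N:9]/[CH3:2]`. In the second of them the methyl carbon C2 carries H2 and is joined to N9, which is doubly bonded to N8. In the other reactant N7 carries the methoxy group and is doubly bonded to N4. The hydrogen H2 leaves C2 and ends on N4, while N8 becomes attached to N7. The drawn structures show what goes with this. The bond C2-N9 rises to a double bond. The bond N9-N8 drops to a single bond, and N7-N4 drops to a single bond as well. The product is `CO[N:7]([NH2:4])[NH:8][N:9]=[CH2:2]`, an open chain in which N7 bears the methoxy group, the amino nitrogen N4 and the nitrogen N8. At the saddle point the reacting atoms C2, H2, N4, N7, N8 and N9 form a ring of six atoms.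

How high does this saddle point stand above the two molecules? What does the dispersion term contribute? What do the other levels give on the same optimised structures? A convention comes ahead of the energies: the level is B3LYP-D3(BJ)/def2-SVP in the gas phase and the energies are given in electronic energy, unless something else is named; a barrier is counted from the separated molecules.

At the geometry's own level the calculation finds a barrier of 32.7 kcal/mol in electronic energy above the separated molecules at B3LYP-D3(BJ)/def2-SVP in the gas phase. The single point with the dispersion term left out yields a barrier of 37.4 kcal/mol in electronic energy above the separated molecules at B3LYP/def2-SVP//B3LYP-D3(BJ)/def2-SVP in the gas phase. As for that term itself, at B3LYP-D3(BJ)/def2-SVP, in electronic energy, the D3(BJ) dispersion term lowers the barrier, counted from the separated molecules, by 4.7 kcal/mol.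

Next come the two levels with the other basis set, each a single point on the same structures. One of them has a barrier of 44.5 kcal/mol in electronic energy above the separated molecules at M06-2X/def2-TZVP//B3LYP-D3(BJ)/def2-SVP in the gas phase. Set against the geometry's own level, in electronic energy in the gas phase, the change from B3LYP-D3(BJ)/def2-SVP to M06-2X/def2-TZVP//B3LYP-D3(BJ)/def2-SVP raises the barrier, counted from the separated molecules, by 11.8 kcal/mol. The remaining level comes out with a barrier of 46.0 kcal/mol in electronic energy above the separated molecules at ωB97M-V/def2-TZVP//B3LYP-D3(BJ)/def2-SVP in the gas phase. For this level, in electronic energy in the gas phase, the change from B3LYP-D3(BJ)/def2-SVP to ωB97M-V/def2-TZVP//B3LYP-D3(BJ)/def2-SVP raises the barrier, counted from the separated molecules, by 13.4 kcal/mol.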